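Bromo member: `O=[C:8]=[CH:3]Br.Fc1ccc([CH:9]=[O:2])cc1>>O=[C:8]1[C@H:3](Br)[C@@H:9](c2ccc(F)cc2)[O:2]1`. Chloro member: `O=[C:8]=[CH:3]Cl.Fc1ccc([CH:9]=[O:2])cc1>>O=[C:8]1[C@@H:3](Cl)[C@H:9](c2ccc(F)cc2)[O:2]1`. Taken from left to right as drawn, the one reaction is a [2+2] cycloaddition of a ketene with a carbonyl compound to a beta-lactone and so is the other.

Same in both reactions: the aldehyde on the left-hand side, `[O:2]=[CH:9]c1ccc(F)cc1`, whose C9 carries a para-fluorophenyl ring and is double-bonded to O2. Beside it stands the ketene, `O=[C:8]=[CH:3]Br` in the bromo member and `O=[C:8]=[CH:3]Cl` in the chloro member. Its C8 is the central carbon, with an oxygen of its own and a double bond to C3; C3 carries one hydrogen and the halogen. The left-hand side is two separate molecules, the right-hand side one: `O=[C:8]1[O:2][C@H:9](c2ccc(F)cc2)[C@H:3]1Br` in the bromo member, `O=[C:8]1[O:2][C@@H:9](c2ccc(F)cc2)[C@@H:3]1Cl` in the chloro member, each with a four-membered ring. That ring runs C8, C3, C9, O2 and closes back on C8. New on the right-hand side are C3-C9 and C8-O2, the two bonds that form. C3-C8 drops to a single bond, and C9-O2 drops to a single bond. The one group changed is the halogen: bromine in the bromo member, chlorine in the chloro member. On both sides it sits on C3, directly on an atom whose bonds change; on the right-hand side C3 is a ring carbon, next to C8 and C9.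

Two reaction energies within 1.0 kcal/mol of each other are too close to call; otherwise the more negative one is named as the lower; the four numbers rest on the structures optimised at B3LYP-D3(BJ)/def2-SVP; the four reaction energies are electronic energies, computed for the gas phase; a reaction energy is, for both members, the difference between the separate, relaxed molecules of the two sides, left-hand side subtracted from right-hand side. For the reaction energy at B3LYP-D3(BJ)/def2-SVP the calculation returns -30.9 kcal/mol for the bromo member and -32.3 kcal/mol for the chloro member; the two differ by 1.4 kcal/mol, with the chloro member the lower. At B3LYP-D3(BJ)/def2-TZVP the reaction energy of the bromo member is -25.9 kcal/mol and that of the chloro member -27.0 kcal/mol: a difference of 1.1 kcal/mol, and the chloro member lies lower. The difference, the chloro member's reaction energy less the bromo member's, is itself a reaction energy: that of a formal exchange, the chloro member's reaction run forwards and the bromo member's run backwards. From B3LYP-D3(BJ)/def2-SVP to B3LYP-D3(BJ)/def2-TZVP, +5.0 kcal/mol is the shift of the bromo member's reaction energy and +5.3 kcal/mol that of the chloro member's; with its sign, the difference is -1.4 kcal/mol before and -1.1 kcal/mol after the change, 0.3 kcal/mol apart. For 461 pairs from 357 reactions of the class, the median shift of a reaction energy is 6.2 kcal/mol in size, the median change of a difference 0.4 kcal/mol; eight in ten differences change by 1.1 kcal/mol or less; for the 393 pairs that can be ranked at B3LYP-D3(BJ)/def2-SVP, the ranking at B3LYP-D3(BJ)/def2-TZVP is the same in 382, reversed in none and too close to call in 11; this pair is part of that count. Looking ahead to the next pair of this class, no correction is applied: the difference at B3LYP-D3(BJ)/def2-SVP is taken over at B3LYP-D3(BJ)/def2-TZVP, and eight times out of ten that misses by 1.1 kcal/mol or less; of the 393 ranked pairs the ranking survives in 382; one reaction energy alone shifts by 6.2 kcal/mol in the median, at least double the 0.4 kcal/mol of a difference; the counts compare one setting with the other and give no verdict on either level. The rule, applied to this pair, misses by 0.3 kcal/mol, within the 1.1 kcal/mol allowed; at B3LYP-D3(BJ)/def2-SVP as at B3LYP-D3(BJ)/def2-TZVP, the lower reaction energy belongs to the chloro member.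

How often such an estimate holds was counted on some computed cases of the class; for further cases it may hold less often.

On the same geometries the more reliable ωB97M-V/def2-TZVP gives reaction energies of -32.7 kcal/mol for the bromo member and -34.1 kcal/mol for the chloro member.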